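For this step a forecaster had the two structures, the list of bonds that change, the level and the medium in front of it, and it had no number of the calculation. The reaction as drawn is `C=[C:1]([C:9](N)=O)/[C:4](C)=[CH:6]\C>>C=[C:1]=[C:4](C)[C@@H:6](C)[C:9](N)=O`. In the reactant, C1 carries a terminal methylene group, the carboxamide carbon C9 and C4. C4 carries a methyl group and is double-bonded to C6, which bears a hydrogen and a second methyl group. In the product, C9 is attached to C6 and keeps its oxygen and its nitrogen. The bond C9-C1 breaks and the new bond C9-C6 forms. In the same step, C4-C6 drops to a single bond and C1-C4 rises to a double bond. C1 then has two double bonds, one to the methylene carbon and one to C4, so the product is an allene. C6 ends up with four different substituents: hydrogen, methyl, C9 and C4.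

The forecaster judged the step to be a thermal sigmatropic shift of the carboxamide carbon across a three-carbon frame. It reasoned that orbital symmetry would oppose the suprafacial mode with retention, and that the allowed path with inversion would be geometrically hard to reach. The barrier was expected to be that of a forbidden-type shift. The forecaster argued that the carbonyl pi system and the nitrogen lone pair would stabilise the partially bonded migrating centre, and that this would moderate the barrier somewhat. The forecaster pictured C9 bridging C1 and C6 through two long partial bonds, and it expected the forming bond to be a little shorter than the breaking one. The forecaster concluded that the two partial bonds would be nearly balanced, and that the transition state would be central.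

For the height of the climb, barriers are counted from the minimum at the reactant end of the path; unless something else is named they are given in electronic energy, in the gas phase, at ωB97M-V/def2-TZVP//B3LYP-D3(BJ)/def2-SVP. On the geometries optimised at B3LYP-D3(BJ)/def2-SVP, the saddle point's and those of the minima on both sides, the barrier in electronic energy above the minimum at the reactant end of the path in the gas phase comes to 89.3 kcal/mol at B3LYP-D3(BJ)/def2-SVP, 90.4 kcal/mol at M06-2X/def2-TZVP and 92.1 kcal/mol at ωB97M-V/def2-TZVP. The blind forecast of 42.0 kcal/mol for the barrier in electronic energy above the minimum at the reactant end of the path at ωB97M-V/def2-TZVP//B3LYP-D3(BJ)/def2-SVP in the gas phase lies 50.1 kcal/mol under the calculated value. The two ends of the path differ by a reaction energy in electronic energy between the minima at the two ends of the path at ωB97M-V/def2-TZVP//B3LYP-D3(BJ)/def2-SVP in the gas phase that comes to 8.7 kcal/mol.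

The geometry comes next. At the saddle point the reacting atoms C1, C4, C6 and C9 form a ring of four atoms. The breaking bond runs from a C9-C1 distance of 1.51 Å at the reactant end of the path to a C9-C1 distance of 2.05 Å at the transition state. The forecast of 2.25 Å for C9-C1 is 0.20 Å longer than the calculated value. The forming bond stands at a C9-C6 distance of 2.12 Å, on the way to a C9-C6 distance of 1.54 Å at the product end of the path. For this bond, the blind forecast of 2.10 Å for C9-C6 at the transition state is 0.02 Å shorter than the calculated value and counts as a hit. Side by side, C9-C6 at the transition state, 2.12 Å, is longer than C9-C1, 2.05 Å. The forecast that the forming bond would be a little shorter than the breaking one does not hold.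

The electronic structure of the same saddle point adds detail, and the charges are IAO charges and the bond orders are of Wiberg's kind, in the IAO basis, at B3LYP-D3(BJ)/def2-SVP. The two bonds to the migrating carbon show a C9-C6 bond order of 0.35 at the transition state and a C9-C1 bond order of 0.36. The carbon chain beneath it shows a C1-C4 bond order of 1.23 and a C4-C6 bond order of 1.23. The charges are best read atom by atom, each beside its value in the reactant. The migrating carbon goes from C9 with a charge of 0.43 e at the reactant end of the path to C9 with a charge of 0.46 e at the transition state. The atom it leaves goes from C1 with a charge of -0.03 e at the reactant end of the path to C1 with a charge of -0.13 e at the transition state. The atom it joins goes from C6 with a charge of -0.14 e at the reactant end of the path to C6 with a charge of -0.21 e at the transition state.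

How far have the two bonds to C9 come? C9-C6 has covered 37% of the way to its product bond order, and C9-C1 has covered 64% of the way to its product bond order. C9-C1 is further along than C9-C6 at the transition state. On average the two forming and breaking bonds stand at 50% of their change in bond order at the transition state, with a synchronicity of 0.73 at the transition state. The path has a single stage. The blind forecast that the transition state would be central holds: the transition state is central.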